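`Clc1ccc(/[CH:8]=[S+:7]/[O-:5])cc1.[CH:2]#[CH:1]>>Clc1ccc([C@@H:8]2[S:7][O:5][CH:1]=[CH:2]2)cc1`

`CC(C)/[CH:8]=[S+:7]/[O-:5].[CH:2]#[CH:1]>>CC(C)[C@H:8]1[S:7][O:5][CH:1]=[CH:2]1`

Taken from left to right as drawn, the one reaction is a 1,3-dipolar cycloaddition of a sulfine (a thiocarbonyl oxide) to an alkyne and so is the other.

One group is all that separates the two structures: the 4-chlorophenyl member carries a 4-chlorophenyl ring on C8, and the isopropyl member carries an isopropyl group on that carbon. On the left-hand side of each reaction stand two molecules. One is the sulfine, with C8 doubly bonded to S7 and with O5 on S7; it is drawn with a positive charge on S7 and a negative charge on O5. The other is the alkyne, with a triple bond between C1 and C2. On the right-hand side stands one molecule with no formal charges, a five-membered ring with its atoms in the sequence C8, S7, O5, C1, C2. The right-hand side has two bonds that the left-hand side lacks: C8-C2 forms and O5-C1 forms. The drawing shows no bond lost outright. C8-S7 drops to a single bond, and C2-C1 drops to a double bond. The changed group is bonded directly to C8, an atom whose bonds change, on each side: on the left-hand side to the doubly bonded carbon of the sulfine, and on the right-hand side to the ring carbon bonded to S7 and C2.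

The same structures, optimised at B3LYP-D3(BJ)/def2-SVP, are used for both kinds of energy, and the harmonic frequencies come from that level; the reaction energies compared come from the single level B3LYP-D3(BJ)/def2-SVP, for the gas phase; lower means more negative or less positive, and a lower member is named only where the two differ by more than 1.0 kcal/mol; either member's reaction energy is a difference between the separate, relaxed molecules of the two sides: right-hand side less left-hand side; the zero-point-corrected energy of a molecule is its electronic energy together with what its harmonic vibrations hold at absolute zero.

In electronic energy the 4-chlorophenyl member shows a reaction energy of -63.2 kcal/mol, the isopropyl member one of -67.5 kcal/mol, so that the isopropyl member lies 4.3 kcal/mol lower.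

In the zero-point-corrected energy the reaction energy of the 4-chlorophenyl member is -58.2 kcal/mol and that of the isopropyl member -62.3 kcal/mol: a difference of 4.1 kcal/mol, and the isopropyl member lies lower.

The isopropyl member's reaction energy less the 4-chlorophenyl member's equals the energy of an exchange on paper, in which the isopropyl member's reaction runs forwards and the 4-chlorophenyl member's backwards.

Between electronic energy and the zero-point-corrected energy the shifts in reaction energy are +5.0 kcal/mol for the 4-chlorophenyl member, +5.2 kcal/mol for the isopropyl member; that takes the difference from -4.3 kcal/mol to -4.1 kcal/mol: a change of 0.2 kcal/mol.

From 461 reactions of this class 566 pairs were formed and counted: a reaction energy shifts by 4.3 kcal/mol in the median, a difference by 0.2 kcal/mol (sizes only); eight in ten differences change by 0.3 kcal/mol at most; a lower member can be named in electronic energy in 435 pairs: in the zero-point-corrected energy the same member is lower in 422, the other in none, and the call is too close in 13; that count includes this pair.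

For a pair of the class that was not counted, the difference in electronic energy serves as the estimate in the zero-point-corrected energy, to within 0.3 kcal/mol eight times out of ten; the lower member stays the lower in 422 of 435 pairs that can be ranked; single reaction energies are shifted at least twice as much, 4.3 kcal/mol against 0.2 kcal/mol in the median; agreement between the two settings is counted; the accuracy of the harmonic treatment is a separate matter.

Held against that rule, this pair's difference changes by 0.2 kcal/mol, within the rule's 0.3 kcal/mol; the isopropyl member stays the lower member, in electronic energy and in the zero-point-corrected energy.

How often such an estimate holds was counted on some computed cases of the class; for further cases it may hold less often.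

The def2-SVP basis is too small for the bonds of oxidised sulfur. On the same geometries the more reliable ωB97M-V/def2-TZVP gives electronic reaction energies of -53.0 kcal/mol for the 4-chlorophenyl member and -53.8 kcal/mol for the isopropyl member. By those values the two reaction energies are too close to rank. With zero-point energy, by the same corrections as above, they become -48.0 kcal/mol for the 4-chlorophenyl member and -48.6 kcal/mol for the isopropyl member, so there the two reaction energies are too close to rank.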